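The forecaster could see the two structures, the list of bonds that change and what was asked. It could see no number of the calculation. The step drawn here, read from left to right, is an allylboration of an aldehyde. Partner A is `[CH2:8]=[CH:4][CH2:9][B:1]1OCCO1`, which bears B1, C4, C8 and C9, and partner B is `[O:2]=[CH:5]C(F)F`, which bears O2 and C5.

What do the structures themselves show? In partner A the boron atom B1 sits in a five-membered ring with two oxygen atoms and carries the allyl chain through C9. C9 is joined to C4, and C4 is doubly bonded to C8. Partner B is an aldehyde whose carbon C5 carries a difluoromethyl group and is doubly bonded to O2. C8-C5 forms and B1-O2 forms, while C9-B1 breaks. C8-C4 and O2-C5 each drop to a single bond, and C4-C9 rises to a double bond. The reacting atoms form a ring of six atoms at the transition state, and the shape of that ring is a chair.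

How high should the barrier be, seen from the structures alone? The forecaster reasoned that the two ring oxygen atoms would donate into the empty orbital of boron. It expected a mild Lewis acid from this, and it expected only moderate activation of the carbonyl. The forecaster thought the difluoromethyl group would make C5 more electrophilic and would ease the barrier. It also thought the same group would make O2 a poorer donor to boron, and that this would partly offset the gain. The forecaster reasoned from these opposing effects to one figure for the barrier above the complex.

What should the transition state look like? The forecaster expected B1-O2 to be already close to a covalent bond there. It expected C8-C5 to be still long. The forecaster reasoned that forming a carbon-carbon bond on an activated aldehyde should release much energy, and that the transition state should therefore come early.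

Now the height of the barrier. Barriers are counted from the complex of the two partners; unless something else is named they are given in electronic energy, in the gas phase, at ωB97M-V/def2-TZVP//B3LYP-D3(BJ)/def2-SVP. The calculation gives a 10.0 kcal/mol barrier in electronic energy above the complex of the two partners at ωB97M-V/def2-TZVP//B3LYP-D3(BJ)/def2-SVP in the gas phase. The blind forecast of 15.0 kcal/mol for the barrier in electronic energy above the complex of the two partners at ωB97M-V/def2-TZVP//B3LYP-D3(BJ)/def2-SVP in the gas phase was 5.0 kcal/mol too high.

What energy does the whole step come to? The computed path closes with a reaction energy in electronic energy between the minima at the two ends of the path at ωB97M-V/def2-TZVP//B3LYP-D3(BJ)/def2-SVP in the gas phase that comes to -41.9 kcal/mol.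

What does each partner pay to reach the saddle point? The electronic distortion energy of partner B at B3LYP-D3(BJ)/def2-SVP in the gas phase, 4.6 kcal/mol, is smaller than that of partner A, 20.4 kcal/mol. Against that cost stands an electronic interaction energy of -27.3 kcal/mol between the two distorted partners at the transition state at B3LYP-D3(BJ)/def2-SVP in the gas phase.

Which pair of frontier orbitals lies closer? The gap from the HOMO of partner B to the LUMO of partner A at B3LYP-D3(BJ)/def2-SVP, 8.4 eV, is larger than the gap from the HOMO of partner A to the LUMO of partner B at B3LYP-D3(BJ)/def2-SVP, 4.8 eV.

What motion carries the system across the saddle point? The calculation finds a single imaginary frequency of 173i cm-1. Of the stretching of the three forming and breaking bonds in the imaginary mode, C8-C5 makes up 66%. Of the stretching of the three forming and breaking bonds in the imaginary mode, B1-O2 makes up 30%. Of the stretching of the three forming and breaking bonds in the imaginary mode, C9-B1 makes up 4%.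

Where do the atoms stand at that point? For the new bond between the two carbon skeletons, the optimised structure has C8-C5 at 2.47 Å at the transition state. The forecast of 2.22 Å for C8-C5 was 0.25 Å too short. The same pair of atoms ends with C8-C5 at 1.53 Å at the product end of the path.

At boron, the contact to the carbonyl oxygen appears as B1-O2 at 1.69 Å at the transition state. The forecast of 1.62 Å for B1-O2 was 0.07 Å too short, which counts as a hit. The path ends with B1-O2 at 1.35 Å at the product end of the path.

The third bond on the list starts as C9-B1 at 1.58 Å at the reactant end of the path and then appears as C9-B1 at 1.66 Å at the transition state.

The remaining question is where the transition state stands on the path. For that, charges are IAO charges and bond orders are Wiberg bond orders in the IAO basis, at B3LYP-D3(BJ)/def2-SVP. The saddle point has a C8-C5 bond order of 0.20 at the transition state, a B1-O2 bond order of 0.52 and a C9-B1 bond order of 0.79. The allyl chain and the carbonyl show a C4-C9 bond order of 1.13, a C8-C4 bond order of 1.71 and an O2-C5 bond order of 1.59. The path has a single stage. C8-C5 has made 19% of its change in bond order at the transition state. B1-O2 has made 45% of its change in bond order. C9-B1 has made 17% of its change in bond order. The three forming and breaking bonds have made 27% of their change in bond order on average. The blind forecast that the transition state would be early holds: this is an early transition state.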